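I start at the reactant end, with every bond still as drawn. The reaction I have to run is `Fc1cccc(/[CH:4]=[CH:2]/[CH2:3][B:6](Cl)Cl)c1>>Fc1cccc([C@H:4]([CH:2]=[CH2:3])[B:6](Cl)Cl)c1`. The step drawn here, read from left to right, is a 1,3-borotropic shift of an allylboron compound.

I take the left side first. B6 carries two chlorines and one carbon, C3. C3 is a methylene, bonded to C2. C2 is joined by a double bond to C4. C4 bears a hydrogen and a benzene ring. That ring also carries a fluorine, meta to the ring carbon that holds C4.

Now the right side. B6 still has both chlorines, but its carbon is now C4. C4 holds the ring, a hydrogen, B6 and C2, and the drawing gives it one definite configuration. C2 is joined by a double bond to C3, and C3 has become a methylene end.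

I list what must change. B6-C4 forms. B6-C3 breaks. C3-C2 rises to a double bond. C2-C4 drops to a single bond. The chain of C3, C2 and C4 stays in one piece, and B6 goes from one end of it to the other. The two chlorines stay on B6 and the ring stays as it is, so I leave them aside.

I have the atoms straight, so I move along the path. I need my conventions now. Energies are given in electronic energy at B3LYP-D3(BJ)/def2-SVP in the gas phase and a barrier is counted from the minimum at the reactant end of the path, unless something else is named. Bond orders are Wiberg bond orders in the IAO basis and charges are IAO charges. Along the path the bonds change in one stage.

I put my eye on B6 and its two distances, to C4 and to C3. The point at 51% of the stretch of the path in which the bonds change has an electronic energy at B3LYP-D3(BJ)/def2-SVP in the gas phase of 25.4 kcal/mol above the minimum at the reactant end of the path, with 1.84 Å for B6-C4 (bond order 0.53), 1.79 Å for B6-C3 (0.63).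

Where does the transition state lie? The transition state lies at 57% of the stretch of the path in which the bonds change. How high is it? The calculation gives a barrier of 26.1 kcal/mol above the minimum at the reactant end of the path, in electronic energy at B3LYP-D3(BJ)/def2-SVP in the gas phase. Beside that I set a barrier of 22.6 kcal/mol above the minimum at the reactant end of the path, in electronic energy at ωB97M-V/def2-TZVP//B3LYP-D3(BJ)/def2-SVP in the gas phase. How far have the bond changes come there? Judged by how far the bond changes have come at the transition state, 57% on average (under 40% early, over 60% late), the transition state is central; the per cent of the stretch says where it lies on the way, which is another measure.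

I go on with the same atoms, B6, C4 and C3. The point at 74% of the stretch of the path in which the bonds change has an electronic energy at B3LYP-D3(BJ)/def2-SVP in the gas phase of 22.0 kcal/mol above the minimum at the reactant end of the path, with 1.62 Å for B6-C4 (bond order 0.82), 2.23 Å for B6-C3 (0.27). From the point at 74% of that stretch the energy has 16.0 kcal/mol yet to fall to the minimum at the product end of the path. The step carries a reaction energy of 6.0 kcal/mol between the minima at the two ends of the path, in electronic energy at B3LYP-D3(BJ)/def2-SVP in the gas phase.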